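Begin at the reactant end of the path, where every bond is still as drawn: `Fc1cccc(C[C:9]#[CH:3])c1.Cl[B:8](Cl)[Cl:6]>>Fc1cccc(C/[C:9](=[CH:3]/[Cl:6])[B:8](Cl)Cl)c1`. On one side stands the alkyne `Fc1cccc(C[C:9]#[CH:3])c1`, a benzene ring with a fluorine and, meta to it, a methylene group that carries the triple bond. C9 is the inner alkyne carbon, joined to that methylene group, and C3 is the terminal carbon with its hydrogen. On the other side stands boron trichloride, `Cl[B:8](Cl)[Cl:6]`: B8 with three chlorines, of which Cl6 is the one that travels. The product as drawn is `Fc1cccc(C/[C:9](=[CH:3]/[Cl:6])[B:8](Cl)Cl)c1`. The step drawn here, read from left to right, is a haloboration of an alkyne, boron and the halogen adding to one side over four centres.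

Hold the two sides against each other and a pencil can list the changes. Boron lands on C9, so C9-B8 forms. Chlorine lands on C3, so C3-Cl6 forms, and B8-Cl6 breaks. C9-C3, a triple bond on the left, is drawn as a double bond on the right. Boron starts with three bonds to chlorine and ends with two, plus the one to C9. C3 keeps its hydrogen and C9 keeps its methylene group. The ring, the fluorine and the other two chlorines stay as they are. A drawing stays silent on how high the climb is and on how these changes share out along the path.

For the numbers that follow, unless something else is named, barriers are counted from the complex of the two partners and given in electronic energy, in the gas phase, at B3LYP-D3(BJ)/def2-SVP. Alongside them, bond orders are Wiberg bond orders in the IAO basis and charges are IAO charges.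

The atoms to watch are B8, C9, C3 and Cl6. 1% of the way along the stretch of the path in which the bonds change, the electronic energy at B3LYP-D3(BJ)/def2-SVP in the gas phase lies 8.5 kcal/mol above the complex of the two partners; C9-B8 measures 2.50 Å (bond order 0.10), C3-Cl6 measures 2.86 Å (0.01), B8-Cl6 measures 1.78 Å (1.12).

Where does the transition state lie? The transition state is reached at 33% of the stretch of the path in which the bonds change.

How high does the path climb to reach it? The calculation finds a barrier of 21.5 kcal/mol above the complex of the two partners, in electronic energy at B3LYP-D3(BJ)/def2-SVP in the gas phase. Beside it stands a barrier of 24.1 kcal/mol above the complex of the two partners, in electronic energy at ωB97M-V/def2-TZVP//B3LYP-D3(BJ)/def2-SVP in the gas phase.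

Do the bonds change together or one after the other? Along the path C9-B8 changes before C3-Cl6, and along the path C9-B8 changes before B8-Cl6. As for the two bonds at Cl6, along the path C3-Cl6 and B8-Cl6 change together. Taking the path as a whole, the path has a single stage.

Where does each bond reach the middle of its change? C9-B8 reaches half of its change at 25% of the stretch of the path in which the bonds change, C3-Cl6 reaches half of its change at 43% of that stretch, and B8-Cl6 reaches half of its change at 47% of that stretch.

How does C9-B8 stand against the other two bonds at the saddle point? At the transition state, C3-Cl6 is less advanced than C9-B8, and at the transition state, B8-Cl6 is less advanced than C9-B8.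

Does that make the transition state early, central or late? At the transition state the three forming and breaking bonds stand, on average, at 40% of their change in bond order; under 40% counts as early and over 60% as late, so it is central; the per cent of the stretch measures something else, the place on the way.

The bonds to watch next are C3-Cl6 and B8-Cl6, the two that share the travelling chlorine. 75% of the way along the stretch of the path in which the bonds change, the electronic energy at B3LYP-D3(BJ)/def2-SVP in the gas phase lies 2.2 kcal/mol below the complex of the two partners; C9-B8 measures 1.56 Å (bond order 0.93), C3-Cl6 measures 1.80 Å (0.98), B8-Cl6 measures 2.52 Å (0.18).

The path goes on beyond the point at 75% of that stretch: the energy there is still 10.9 kcal/mol above the minimum at the product end of the path. The calculation gives the step a reaction energy of -13.1 kcal/mol between the minima at the two ends of the path, in electronic energy at B3LYP-D3(BJ)/def2-SVP in the gas phase.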